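`CC(C)C/[C:3](=[CH:4]/[O:2][C:8](C)=O)[C:6](C)=[O:9]>>CC(C)C/[C:3]([CH:4]=[O:2])=[C:6](\C)[O:9][C:8](C)=O`

`C[C:8](=O)[O:2]/[CH:4]=[C:3](/[N+](=O)[O-])[C:6](C)=[O:9]>>C[C:8](=O)[O:9]/[C:6](C)=[C:3](/[N+](=O)[O-])[CH:4]=[O:2]`

Taken from left to right as drawn, the one reaction is a 1,5-shift of an acyl group between the two oxygens of an enol ester of a 1,3-dicarbonyl compound and so is the other.

The single change between the two structures is the group on C3: an isobutyl group in the isobutyl member, a nitro group in the nitro member. On the left-hand side of each reaction stands an enol ester. C3 is doubly bonded to C4, a carbon that carries one hydrogen and O2, and O2 bears the acetyl group whose carbonyl carbon is C8. C3 also carries C6, the carbonyl carbon of a methyl ketone, with O9 as its oxygen. On the right-hand side stands a different enol ester: O9 bears the acetyl group, C6 is doubly bonded to C3, and C4 and O2 make up an aldehyde group on C3. In both members the right-hand side has the new bond O9-C8, and O2-C8 is lost. C6-C3 rises to a double bond and C4-O2 rises to a double bond, while O9-C6 drops to a single bond and C3-C4 drops to a single bond. On both sides of each reaction the changed group stands directly on C3, an atom whose bonds change; O2, O9 and C8 lie further off.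

The reaction energies compared are electronic ones, for the gas phase; either member's reaction energy is a difference between the reactant and the product, each at its lowest located minimum: right-hand side less left-hand side; two reaction energies within 1.0 kcal/mol of each other are too close to call; otherwise the more negative one is named as the lower; the structures of reactants and products were optimised once, at B3LYP-D3(BJ)/def2-SVP, and both levels use them.

The isobutyl member's reaction energy at B3LYP-D3(BJ)/def2-SVP amounts to 3.1 kcal/mol, the nitro member's to 0.8 kcal/mol: the nitro member is lower in reaction energy by 2.3 kcal/mol.

The isobutyl member has a reaction energy of 3.5 kcal/mol at ωB97M-V/def2-TZVP, the nitro member one of 2.2 kcal/mol; the nitro member's reaction energy is the lower of the two, by 1.3 kcal/mol.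

Subtracting the isobutyl member's reaction energy from the nitro member's gives the energy of a formal exchange: the nitro member's reaction forwards, the isobutyl member's backwards.

The shifts from B3LYP-D3(BJ)/def2-SVP to ωB97M-V/def2-TZVP are +0.4 kcal/mol (the isobutyl member) and +1.4 kcal/mol (the nitro member); that takes the difference from -2.3 kcal/mol to -1.3 kcal/mol: a change of 1.0 kcal/mol.

The count for this class covers 310 pairs built from 234 reactions: a reaction energy shifts by 0.3 kcal/mol in the median, a difference by 0.3 kcal/mol (sizes only); eight in ten differences change by 0.8 kcal/mol at most; 83 pairs can be ranked at B3LYP-D3(BJ)/def2-SVP, and at ωB97M-V/def2-TZVP the ranking is unchanged in 56, reversed in none and lost, as too close, in 27; that count includes this pair.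

For a pair of the class that was not counted, take the difference as it stands at B3LYP-D3(BJ)/def2-SVP and use that value at ωB97M-V/def2-TZVP: eight pairs out of ten stay within 0.8 kcal/mol; in 56 of the 83 ranked pairs the lower member stays the same; here the difference is no steadier than a single reaction energy, whose median shift is 0.3 kcal/mol against 0.3 kcal/mol; agreement between the two settings is counted; the accuracy of either level is a separate matter.

The rule, applied to this pair, misses by 1.0 kcal/mol, outside the 0.8 kcal/mol allowed; at B3LYP-D3(BJ)/def2-SVP as at ωB97M-V/def2-TZVP, the lower reaction energy belongs to the nitro member.

How often such an estimate holds was counted on some computed cases of the class; for further cases it may hold less often.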